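The bonds in question can be read from the labelled reaction `CCC(=O)[C@@H](C)[c:4]1[n:7][s:9][c:5](=O)[o:8]1>>CCC(=O)[C@@H](C)[C:4]#[N+:7][S-:9].O=[C:5]=[O:8]`. C4-O8 and S9-C5 break, C4-N7 rises to a triple bond, and C5-O8 rises to a double bond. Nothing forms between atoms that stood apart in the reactant: all four bonds on this list join atoms already bonded to each other. The reactant holds a five-membered ring of C4, N7, S9, C5 and O8. C4 carries the side chain with the ketone group, C5 carries an exocyclic oxygen, and N7 lies between C4 and S9. With C4-O8 and S9-C5 broken, C5, O8 and the exocyclic oxygen make up carbon dioxide. The other product keeps the chain of C4, N7 and S9, with a positive formal charge on N7 and a negative one on S9.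

As drawn, from left to right, this step is a loss of carbon dioxide from a 1,3,4-oxathiazol-2-one to a nitrile sulfide.

How high does the saddle point lie above the reactant, and how far does that figure differ from one level to the next? What energy separates the two sides of the step? The saddle point and the minima on both sides were optimised at B3LYP-D3(BJ)/def2-SVP, and every other level named here is a single point on those geometries. Barriers are counted from the reactant at its lowest located minimum; unless something else is named they are given in electronic energy, in the gas phase, at B3LYP-D3(BJ)/def2-SVP.

The shifts come ahead of the barriers. At B3LYP-D3(BJ)/def2-SVP, in electronic energy, the D3(BJ) dispersion term moves the barrier, counted from the reactant at its lowest located minimum, by 0.5 kcal/mol, which counts as about the same. Then, set against B3LYP-D3(BJ)/def2-SVP, PBE0-D3(BJ)/def2-SVP//B3LYP-D3(BJ)/def2-SVP raises the barrier, counted from the reactant at its lowest located minimum, by 5.8 kcal/mol, both in electronic energy in the gas phase. Finally, set against B3LYP-D3(BJ)/def2-SVP, PBE0-D3(BJ)/def2-TZVP//B3LYP-D3(BJ)/def2-SVP raises the barrier, counted from the reactant at its lowest located minimum, by 6.7 kcal/mol, both in electronic energy in the gas phase.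

Now the barriers themselves, beginning with the level on which the geometries were found. With the saddle point and the minima on both sides kept as optimised at B3LYP-D3(BJ)/def2-SVP, the barrier in electronic energy above the reactant at its lowest located minimum in the gas phase comes to 33.4 kcal/mol at B3LYP-D3(BJ)/def2-SVP, 33.9 kcal/mol at B3LYP/def2-SVP, 39.2 kcal/mol at PBE0-D3(BJ)/def2-SVP and 40.1 kcal/mol at PBE0-D3(BJ)/def2-TZVP.

There remains the energy between the two sides of the step, with carbon dioxide and the other product taken apart from each other. The calculation arrives at a reaction energy of 15.5 kcal/mol in electronic energy between the separate, relaxed molecules of the two sides at B3LYP-D3(BJ)/def2-SVP in the gas phase. Beside this entry stands a reaction energy of 10.1 kcal/mol in electronic energy between the separate, relaxed molecules of the two sides at B3LYP/def2-SVP//B3LYP-D3(BJ)/def2-SVP in the gas phase. The next entry is a reaction energy of 22.2 kcal/mol in electronic energy between the separate, relaxed molecules of the two sides at PBE0-D3(BJ)/def2-SVP//B3LYP-D3(BJ)/def2-SVP in the gas phase. The series closes with a reaction energy of 21.9 kcal/mol in electronic energy between the separate, relaxed molecules of the two sides at PBE0-D3(BJ)/def2-TZVP//B3LYP-D3(BJ)/def2-SVP in the gas phase.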